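What sits on the reacting atoms of `O=c1o[cH:1][cH:9][cH:7][cH:5]1.CO[C:2]#[C:6]C>>CO[C:2]1=[C:6](C)[C@H:5]2C(=O)O[C@@H:1]1[CH:9]=[CH:7]2`? C1 carries the ring oxygen of the lactone. C5 stands next to the carbonyl carbon. On the alkyne, C2 carries the methoxy group and C6 the methyl group. As drawn, from left to right, this step is a Diels-Alder reaction of a 2-pyrone with an alkyne. Two bonds form, C5-C6 and C1-C2, and C7-C9 rises to a double bond in the product, while C2-C6 drops from a triple to a double bond and C1-C9 and C5-C7 become single bonds.

What does that cost, judged from the drawing alone? The forecaster reasoned that breaking up the conjugation of the ring would cost energy. It thought alkynes would react sluggishly. It concluded that the barrier should stand noticeably above that of a simple diene with an activated alkene. And what comes back at the end? The forecaster reasoned that trading two pi bonds for two sigma bonds should release much energy. It expected the lost ring conjugation and the bridged ring system to temper that release.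

Before any number can be trusted, what exactly is being quoted? The level is ωB97M-V/def2-TZVP//B3LYP-D3(BJ)/def2-SVP in the gas phase and the energies are given in electronic energy, unless something else is named; a barrier is counted from the separated molecules. On that footing the calculation finds a 22.1 kcal/mol barrier in electronic energy above the separated molecules at ωB97M-V/def2-TZVP//B3LYP-D3(BJ)/def2-SVP in the gas phase. The blind forecast of 25.0 kcal/mol for the barrier in electronic energy above the separated molecules at ωB97M-V/def2-TZVP//B3LYP-D3(BJ)/def2-SVP in the gas phase was 2.9 kcal/mol too high.

Is a bare electronic energy the whole question? The next kind of energy brings a 23.0 kcal/mol barrier in electronic energy with zero-point energy above the separated molecules at ωB97M-V/def2-TZVP//B3LYP-D3(BJ)/def2-SVP in the gas phase. The kind after it brings a 22.3 kcal/mol barrier in enthalpy above the separated molecules at ωB97M-V/def2-TZVP//B3LYP-D3(BJ)/def2-SVP in the gas phase. And free energy? Here the climb comes out as a 37.0 kcal/mol barrier in free energy (harmonic, 1 atm) above the separated molecules at ωB97M-V/def2-TZVP//B3LYP-D3(BJ)/def2-SVP in the gas phase. Does the handling of the low modes move that? The answer is a 36.9 kcal/mol barrier in free energy (low modes after Grimme, 1 atm) above the separated molecules at ωB97M-V/def2-TZVP//B3LYP-D3(BJ)/def2-SVP in the gas phase. One choice remains to be checked. A free energy for dissolved species refers to a standard state in which each species is taken at unit molar concentration. With that reference the saddle point stands at a 35.1 kcal/mol barrier in free energy (harmonic, 1 M) above the separated molecules at ωB97M-V/def2-TZVP//B3LYP-D3(BJ)/def2-SVP in the gas phase. Paired with the low-mode treatment, the figure is a 35.0 kcal/mol barrier in free energy (low modes after Grimme, 1 M) above the separated molecules at ωB97M-V/def2-TZVP//B3LYP-D3(BJ)/def2-SVP in the gas phase.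

Does the barrier depend on the method, though? Keeping the structures of the saddle point and of the minima on both sides as B3LYP-D3(BJ)/def2-SVP gave them, the barrier in electronic energy above the separated molecules in the gas phase is 18.4 kcal/mol at B3LYP-D3(BJ)/def2-SVP, 21.0 kcal/mol at M06-2X/6-311+G(d,p), 18.4 kcal/mol at PBE0-D3(BJ)/def2-TZVP, 22.2 kcal/mol at ωB97X-D/def2-SVP and 22.1 kcal/mol at ωB97M-V/def2-TZVP. How far does each one move from the method of the geometries? Taking them singly, in electronic energy in the gas phase, the change from B3LYP-D3(BJ)/def2-SVP to M06-2X/6-311+G(d,p)//B3LYP-D3(BJ)/def2-SVP raises the barrier, counted from the separated molecules, by 2.6 kcal/mol. Then, in electronic energy in the gas phase, the change from B3LYP-D3(BJ)/def2-SVP to PBE0-D3(BJ)/def2-TZVP//B3LYP-D3(BJ)/def2-SVP moves the barrier, counted from the separated molecules, by 0.0 kcal/mol, which counts as about the same. And in electronic energy in the gas phase, the change from B3LYP-D3(BJ)/def2-SVP to ωB97X-D/def2-SVP//B3LYP-D3(BJ)/def2-SVP raises the barrier, counted from the separated molecules, by 3.8 kcal/mol.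

Where does the step lead? The path has a -38.3 kcal/mol reaction energy in electronic energy between the minima at the two ends of the path at ωB97M-V/def2-TZVP//B3LYP-D3(BJ)/def2-SVP in the gas phase. The same two minima show a -32.9 kcal/mol reaction energy in electronic energy between the minima at the two ends of the path at B3LYP-D3(BJ)/def2-SVP in the gas phase. The separate molecules show a -44.8 kcal/mol reaction energy in electronic energy between the separate, relaxed molecules of the two sides at ωB97M-V/def2-TZVP//B3LYP-D3(BJ)/def2-SVP in the gas phase. The blind forecast of -16.0 kcal/mol for the reaction energy in electronic energy between the separate, relaxed molecules of the two sides at ωB97M-V/def2-TZVP//B3LYP-D3(BJ)/def2-SVP in the gas phase was 28.8 kcal/mol too high.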